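`[H]/N=C\[N+:3](N)=[C-:8]\[H].C=[CH:6]C`

An amino group and an iminomethyl group sit on N3, one hydrogen sits on C8, and a methyl group and H6 sit on C6, in the step drawn as `[H]/N=C\[N+:3](N)=[C-:8]\[H].C=[CH:6]C>>[H]/N=C\[N:3](N)[CH2:8][C:6](=C)C`. What is called its class here: steps of two public data sets, computed anew, whose bonds form, break and change in order between the same elements and in the same pattern as this one's.

What does the molecule on the left hold at its reacting end? N3 and C8 are joined by a double bond, with a formal positive charge on N3 and a formal negative charge on C8. The one hydrogen is the sole neighbour of C8 beside N3. The iminomethyl group is a carbon with one hydrogen, double-bonded to a nitrogen that holds a hydrogen of its own, and that carbon is the atom joined to N3.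

And the second molecule? It is propene. C6 is its inner alkene carbon, double-bonded to a terminal methylene and single-bonded to the methyl group and to H6.

Which bonds change? C6-H6 breaks. C8-H6 forms, and C8-C6 forms, so both new bonds end at C8. C8-N3 drops to a single bond.

What do the reacting atoms make at the saddle point? Three of the four named atoms form a ring there: C8, H6 and C6. C8-N3 lies outside that ring.

What is new in the product? C8 is now a methylene carbon that links N3 to C6, and it bears the former H6 beside its original hydrogen. N3 is a neutral nitrogen, and the formal charges are gone. C6 bears C8 where it bore H6.

Both barriers are electronic energies in the gas phase, counted from the separated molecules, on geometries from B3LYP-D3(BJ)/def2-SVP. 20.0 kcal/mol at M06-2X/def2-TZVP, 21.0 kcal/mol at ωB97M-V/def2-TZVP: this step's barrier moves by +1.0 kcal/mol between the two. Over 48 steps of the class, computed alike, that change has a median of +1.0 kcal/mol; its middle eight tenths run from +0.1 kcal/mol to +1.9 kcal/mol: this step lies inside that span. For a next step of this class computed alike: add the class's median to the barrier at M06-2X/def2-TZVP and allow for 0.9 kcal/mol: in eight of ten or more of these steps the sum lay that near the barrier at ωB97M-V/def2-TZVP. For this step the sum is 21.0 kcal/mol and the barrier at ωB97M-V/def2-TZVP 21.0 kcal/mol: 0.0 kcal/mol apart, within the allowance; with nothing added the two barriers lie 1.0 kcal/mol apart; this step is one of the 48 steps counted.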